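Study note, one step to keep for later: `O=[C:5]=[C:4](c1ccoc1)/[CH:6]=[CH:2]\[CH:3]=[CH2:9]>>O=[C:5]1[CH2:9][CH:3]=[CH:2][CH:6]=[C:4]1c1ccoc1`.

The forecaster thought that C5 would simply close a new bond onto the methylene carbon C9, and that only one bond length would matter. Reading the drawing myself: C5 is the central carbon of the ketene, C4 carries the furan ring, and the chain runs on from C4 through C6, C2 and C3 to C9. C5-C9 is the only bond that forms, and no bond breaks. C4-C6 and C2-C3 rise to double bonds. C6-C2 and C3-C9 drop to single bonds, and C5-C4 drops to a single bond as well. The product `O=C1CC=CC=C1c1ccoc1` holds a six-membered ring with a ketone in it.

The step drawn here, read from left to right, is a six-electron ring closure of a dienylketene to a cyclohexa-2,4-dienone.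

Now the reasoning from the structures alone. The forecaster reasoned that the linear, electrophilic ketene carbon could reach the chain end without much distortion. It reasoned that the oxygen would take up charge as the ring forms, and that this would lower the barrier relative to a plain triene closure. The forecaster assumed that the double-bond arrangement already placed the chain in the geometry needed for closure. The forecaster reasoned that turning the cumulene into a normal carbonyl plus a new bond would make the step strongly downhill. A closure that downhill should have a transition state resembling the reactant, with the forming bond still long and the chain still conjugated. The forecaster concluded that the transition state would be early, and it guessed one figure for the barrier and one for C5-C9.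

Energies come next. Barriers are counted from the reactant at its lowest located minimum; unless something else is named they are given in enthalpy, in the gas phase, at ωB97M-V/def2-TZVP//B3LYP-D3(BJ)/def2-SVP. Over the whole step the calculation gives a -30.4 kcal/mol reaction energy in enthalpy between the separate, relaxed molecules of the two sides at ωB97M-V/def2-TZVP//B3LYP-D3(BJ)/def2-SVP in the gas phase. The climb comes out as a barrier of 11.0 kcal/mol in enthalpy above the reactant at its lowest located minimum at ωB97M-V/def2-TZVP//B3LYP-D3(BJ)/def2-SVP in the gas phase. The blind forecast of 17.0 kcal/mol for the barrier in enthalpy above the reactant at its lowest located minimum at ωB97M-V/def2-TZVP//B3LYP-D3(BJ)/def2-SVP in the gas phase lies 6.0 kcal/mol over the calculated value.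

The saddle point itself has a single imaginary frequency of 405i cm-1, and the path has a single stage.

On to the new bond. The path gives C5-C9 measuring 1.53 Å at the product end of the path and C5-C9 measuring 2.28 Å at the transition state. The forecast of 2.25 Å for C5-C9 is 0.03 Å shorter than the calculated value and counts as a hit.

A note on terms for the next part, so I remember what the figures mean: by bond order is meant the Wiberg bond order in the IAO basis, by charge the IAO charge, at B3LYP-D3(BJ)/def2-SVP. For the new bond, C5-C9 has covered 24% of the way to its product bond order at the transition state, and the computed structure has a C5-C9 bond order of 0.24. Around the ring stand a C4-C6 bond order of 1.22, a C2-C3 bond order of 1.23 and a C5-C4 bond order of 1.42. The remaining two bonds of the chain show a C6-C2 bond order of 1.60 and a C3-C9 bond order of 1.65.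

Concerning the position on the path, the blind forecast that the transition state would be early holds: the transition state is early.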